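Take the reactant end of the path, where every bond is still as drawn and the molecule is an open chain carrying a ketone. Written out with labels on the reacting atoms, the change is `c1cc([C:8](/[CH:1]=[CH:9]\[CH:4]=[CH2:7])=[O:6])ccn1>>c1cc([C:8]2=[CH:1][CH:9]=[CH:4][CH2:7][O:6]2)ccn1`. As drawn, from left to right, this step is a 6 pi electrocyclic ring closure.

Read the starting material from the ketone outward. C8 is the ketone carbon, and O6 is its oxygen, joined to it by a double bond. C8 has two other neighbours: a pyridine ring, attached through the ring carbon opposite the nitrogen, and C1. C1 is joined to C9 by a double bond, C9 to C4 by a single bond, and C4 to C7 by a double bond; C7 is a methylene end with two hydrogens. The double bond C9-C1 is drawn with C8 and C4 on the same side. Counted along the chain, O6 and C7 are the two ends of a run of six atoms: O6, C8, C1, C9, C4, C7. Those two end atoms are the ones that meet.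

C7-O6 forms, and this new bond closes a six-membered ring of those same six atoms, five carbons and one oxygen. No atom leaves. The rest is a shift of double bonds along the chain. C8-O6 drops to a single bond, so the oxygen ends up as a ring oxygen between C8 and C7. C1-C8 rises to a double bond. C9-C1 drops to a single bond. C4-C9 rises to a double bond. C7-C4 drops to a single bond, which leaves C7 as the one ring carbon outside the double bonds, still carrying its two hydrogens, now between C4 and O6.

Now the groups on the reacting atoms. C8 is the one that carries anything beyond hydrogen: the pyridine ring, which in the product sits on the ring carbon next to O6, at one end of the new double bond C1-C8. C1, C9 and C4 carry one hydrogen each. O6 carries no group at all. None of the bonds inside the pyridine ring is among those that change.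

Energies are electronic, at B3LYP-D3(BJ)/def2-SVP in the gas phase, counted from the minimum at the reactant end of the path; how far a bond has come means the share made of its change in Wiberg bond order between the path's two ends. This step's barrier is 16.2 kcal/mol and its reaction energy -6.6 kcal/mol. At the saddle point C7-O6 measures 1.98 Å (bond order 0.38). At the saddle point the forming bond has come 37% of its way; its class, 174 steps computed alike, has a median of 40%, with eight of ten from 37% to 41%: this step lies at the lower edge of that span, within a point of its end. These steps split at their median reaction energy, -22.7 kcal/mol: the more downhill half has its saddle points at a median of 41%, the other half at 39%: 2 points apart, the more downhill half the further along, but step by step the tie is weak (a correlation of -0.45 between reaction energy and progress; short of -0.50): in this class the two halves do not part clearly; this step is of the less downhill half. Its class beside two others computed alike, in the order of their median reaction energies; each gives that median and the median of how far the bonds have come at the saddle points: 3,848 steps of the kind a Diels-Alder reaction: -34.9 kcal/mol, 35%; this step's own class, 174 steps: -22.7 kcal/mol, 40%; 333 steps of the kind a cheletropic loss of carbon monoxide from a cyclic ketone to a diene: +28.4 kcal/mol, 58%. Eight of ten or more of the steps of this step's class keep within 3 points of its median; allow for as much on a next step of the class.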